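The two reactions differ in one group, and the drawings show where it sits. The vinyl member is drawn as `C=C[N:7]=[N+:2]=[N-:9].CC(=O)N(C)C[C:1]#[CH:5]>>C=C[n:7]1[n:2][n:9][c:1](CN(C)C(C)=O)[cH:5]1`, and the methyl member as `C[N:7]=[N+:2]=[N-:9].CC(=O)N(C)C[C:1]#[CH:5]>>CC(=O)N(C)C[c:1]1[n:9][n:2][n:7](C)[cH:5]1`. In each azide the varied group stands on N7, N2 sits in the middle of the chain, and N9 is the terminal nitrogen. The alkyne partner is the same in both, `[CH:5]#[C:1]CN(C)C(C)=O`: C5 is its terminal carbon, and C1 carries the methylene group that leads to the amide. The bonds that form are N7-C5 and N9-C1, so the varied group stands on an atom that gains a bond.

From the structures, the forecaster reasoned that a methyl group on N7 would do little to the forming N7-C5 bond. It argued that a vinyl group would conjugate with the azide and would accept part of the charge developing at N7 in the transition state. The forecaster reasoned that bending the azide would give up part of that conjugation, but it judged the gain in the transition state to outweigh this cost. The forecaster expected the vinyl member to have the lower barrier, and it guessed a figure for the gap.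

What follows is electronic energy at ωB97M-V/def2-TZVP on geometries from B3LYP-D3(BJ)/def2-SVP in the gas phase, with each barrier counted from the separated molecules, wherever nothing else is named. On the direction of the effect, the blind forecast that the vinyl member would have the lower barrier does not hold: the barrier in electronic energy above the separated molecules at ωB97M-V/def2-TZVP//B3LYP-D3(BJ)/def2-SVP in the gas phase for the methyl member, 17.9 kcal/mol, is lower than that for the vinyl member, 19.0 kcal/mol. The blind forecast of 1.5 kcal/mol for the gap by which the vinyl member would lie below the other, both barriers taken in electronic energy above the separated molecules at ωB97M-V/def2-TZVP//B3LYP-D3(BJ)/def2-SVP in the gas phase, came out 2.6 kcal/mol too large. Across the pair, the barrier in electronic energy above the separated molecules at ωB97M-V/def2-TZVP//B3LYP-D3(BJ)/def2-SVP in the gas phase of the vinyl member lies 1.1 kcal/mol above that of the methyl member.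

The transition states come next, and by bond order is meant the Wiberg bond order in the IAO basis, at B3LYP-D3(BJ)/def2-SVP. The bond to ask about at the start is N7-C5, on the atom that carries the varied group. The two members are about the same in the N7-C5 distance, the mean share of their change in bond order that the two forming bonds have made and the synchronicity, all at the transition state. The other new bond is N9-C1, and N9-C1 at the transition state of the methyl member, 2.20 Å, is longer than that bond at the transition state of the vinyl member, 2.15 Å. Each member can then be read on its own. N9-C1 at the transition state of the vinyl member, 2.15 Å, is shorter than N7-C5, 2.21 Å, and at the transition state of the vinyl member, N9-C1 and N7-C5 are about equally far along. N7-C5 at the transition state of the methyl member, 2.18 Å, and N9-C1, 2.20 Å, are about the same, and N7-C5 and N9-C1 are about equally far along at the transition state of the methyl member. On the position along the path, the transition state is early in both members.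

The step ends at `C=Cn1cc(CN(C)C(C)=O)nn1` and `CC(=O)N(C)Cc1cn(C)nn1`, and the reaction energy in electronic energy between the separate, relaxed molecules of the two sides at ωB97M-V/def2-TZVP//B3LYP-D3(BJ)/def2-SVP in the gas phase for the vinyl member, -76.5 kcal/mol, is higher than that for the methyl member, -79.4 kcal/mol. A second pair of barriers completes the case, and the barrier in electronic energy above the separated molecules at B3LYP-D3(BJ)/def2-SVP in the gas phase for the methyl member, 12.4 kcal/mol, and that for the vinyl member, 12.7 kcal/mol, are about the same.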